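`C[N+:3]([B-:9](F)(F)[CH2:2][C:6](c1cccc(C#N)c1)=[CH2:7])=[CH2:5]>>C[N:3]([B:9](F)F)[CH2:5][CH2:7][C:6](c1cccc(C#N)c1)=[CH2:2]`

`CC(=O)OC[C:6](=[CH2:7])[CH2:2][B-:9](F)(F)[N+:3](C)=[CH2:5]>>CC(=O)OC[C:6]([CH2:7][CH2:5][N:3](C)[B:9](F)F)=[CH2:2]`

As drawn, from left to right, either reaction is a transfer of the allyl group from boron to the imine carbon within the adduct of an allylborane with an imine, over a ring of six, giving an aminoborane.

The single change between the two structures lies on C6: the 3-cyanophenyl member carries a 3-cyanophenyl ring there, and the acetoxymethyl member carries an acetoxymethyl group, a methylene joined through oxygen to an acetyl group. The rest of the two drawings is identical. In each reactant, N3 bears a methyl group, a double bond to the methylene carbon C5 and a single bond to B9, with a formal positive charge on N3 and a formal negative charge on B9. B9 also holds two fluorines and the allyl chain, in which C2 is joined to C6 and C6 is double-bonded to the terminal methylene C7. The six atoms C7, C6, C2, B9, N3 and C5 make up the ring of the transfer. In both members, C7-C5 forms and C2-B9 breaks. Within the allyl chain, C6-C2 rises to a double bond and C7-C6 drops to a single bond; N3-C5 also drops to a single bond. C6 is an end of neither the forming bond nor the breaking one: it is the ring atom next to both C7 and C2, and the varied group hangs directly on it. Each product is a neutral aminoborane in which N3 holds the methyl group, B9 with its two fluorines, and C5. From C5 the chain runs through C7 to C6, which ends in the terminal methylene C2 and still carries the group of its member.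

No lower barrier is named where the two lie within 1.0 kcal/mol; the two barriers have the same kind of zero: the reactant at its lowest located minimum; both media use one set of geometries, optimised in the gas phase; all barriers here are electronic energies from one level, B3LYP-D3(BJ)/def2-SVP.

In the gas phase the calculation gives 4.7 kcal/mol for the 3-cyanophenyl member and 6.4 kcal/mol for the acetoxymethyl member, a gap of 1.7 kcal/mol with the 3-cyanophenyl member as the lower.

For the 3-cyanophenyl member the barrier in a conductor-like polarizable continuum model of acetonitrile is 6.2 kcal/mol, for the acetoxymethyl member it is 7.5 kcal/mol, a gap of 1.3 kcal/mol with the 3-cyanophenyl member as the lower.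

From the gas phase to the conductor-like model of acetonitrile the 3-cyanophenyl member's barrier moves by +1.5 kcal/mol and the acetoxymethyl member's by +1.1 kcal/mol; the gap between the two, counted as the acetoxymethyl member's barrier less the 3-cyanophenyl member's, changes from +1.7 kcal/mol to +1.3 kcal/mol, by 0.4 kcal/mol.

Over 182 counted pairs, made of 134 reactions of this class, by size, the median move is 2.0 kcal/mol for a barrier and 0.5 kcal/mol for a gap, and eight gaps of ten move by 1.0 kcal/mol or less; of the 117 pairs with a called gap in the gas phase the order is the same in the conductor-like model of acetonitrile for 102, the other way round for none and too close to call for 15; the class's count takes in this pair too.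

With a further pair of the class in view, what the gap is in the gas phase serves as the estimate in the conductor-like model of acetonitrile, and eight of ten stay within 1.0 kcal/mol of that; against a gap's 0.5 kcal/mol, a barrier's own median move is 2.0 kcal/mol: twice as much or more; the 1.0 kcal/mol comes from the spread of the gaps' moves and says nothing of the error of the continuum model.

For this pair the gap's move is 0.4 kcal/mol: within the 1.0 kcal/mol that covers eight cases of ten; the order of the two holds, with the 3-cyanophenyl member the lower in the gas phase as in the conductor-like model of acetonitrile.

How often such an estimate holds was counted on some computed cases of the class; for further cases it may hold less often.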